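What number should I quote when someone asks for the barrier of this step?

Several numbers are correct for one saddle point, and each answers a slightly different question. Let us begin with the drawing: `COC(=O)c1ccc(-c2cnc[c:6]([N:3]=[N+:8]=[N-:2])[n:4]2)cc1>>COC(=O)c1ccc(-c2cnc[c:6]3[n:3][n:8][n:2][n:4]23)cc1`. The azide group stands on C6, joined through N3, and N2 is its far end. The ring nitrogen N4 sits next to C6, and the carbon on the other side of N4 carries the aryl group with its ester. One new bond forms, N4-N2, and it closes a five-membered ring.

The step drawn here, read from left to right, is an azide-tetrazole ring closure.

The forecaster reasoned that N4 would be a weak nucleophile because the second ring nitrogen and the ester-bearing aryl group would pull electron density out of the ring. It expected the closure to be somewhat slower than in a ring with a richer supply of electrons. The forecaster argued that the new bond and the new ring would be offset by the delocalization lost from the azide and by the electron cost at N4. It expected the open azide to remain slightly preferred.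

Now for the calculation. Here the level is ωB97M-V/def2-TZVP//B3LYP-D3(BJ)/def2-SVP in the gas phase, energies are told in electronic energy and a barrier is measured from the reactant at its lowest located minimum, save where something else is named.

The climb from azide to saddle point is a barrier that comes to 20.7 kcal/mol in electronic energy above the reactant at its lowest located minimum at ωB97M-V/def2-TZVP//B3LYP-D3(BJ)/def2-SVP in the gas phase. The blind forecast of 24.0 kcal/mol for the barrier in electronic energy above the reactant at its lowest located minimum at ωB97M-V/def2-TZVP//B3LYP-D3(BJ)/def2-SVP in the gas phase turned out 3.3 kcal/mol too high.

That is your starting figure, and the kind of energy is the first thing you can vary. Zero-point energy brings a barrier that comes to 20.2 kcal/mol in electronic energy with zero-point energy above the reactant at its lowest located minimum at ωB97M-V/def2-TZVP//B3LYP-D3(BJ)/def2-SVP in the gas phase. Enthalpy comes next, with a barrier that comes to 19.6 kcal/mol in enthalpy above the reactant at its lowest located minimum at ωB97M-V/def2-TZVP//B3LYP-D3(BJ)/def2-SVP in the gas phase.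

The free energy of activation is the free-energy difference between the saddle point and the starting minimum, the quantity that enters a rate expression at a chosen temperature and standard state.

For this step the calculation has a barrier that comes to 22.2 kcal/mol in free energy (harmonic, 1 atm) above the reactant at its lowest located minimum at ωB97M-V/def2-TZVP//B3LYP-D3(BJ)/def2-SVP in the gas phase. Changing the treatment of the low modes and the standard state brings a barrier that comes to 21.4 kcal/mol in free energy (low modes after Grimme, 1 M) above the reactant at its lowest located minimum at ωB97M-V/def2-TZVP//B3LYP-D3(BJ)/def2-SVP in the gas phase.

Now keep the geometries and change the method. On the geometries optimised at B3LYP-D3(BJ)/def2-SVP, the saddle point's and those of the minima on both sides, the barrier in electronic energy above the reactant at its lowest located minimum in the gas phase comes to 21.6 kcal/mol at B3LYP-D3(BJ)/def2-SVP, 20.9 kcal/mol at B3LYP-D3(BJ)/def2-TZVP, 22.5 kcal/mol at ωB97X-D/def2-TZVP and 20.7 kcal/mol at ωB97M-V/def2-TZVP.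

A continuum medium comes last. Going from the gas phase to the SMD (solvation model based on density) continuum model of acetonitrile at B3LYP-D3(BJ)/def2-SVP, in electronic energy, lowers the barrier, counted from the reactant at its lowest located minimum, by 1.8 kcal/mol.

Finally, consider where the step leads. The step has a reaction energy that comes to -1.6 kcal/mol in electronic energy between the minima at the two ends of the path at ωB97M-V/def2-TZVP//B3LYP-D3(BJ)/def2-SVP in the gas phase. The blind forecast of 1.0 kcal/mol for the reaction energy in electronic energy between the reactant and the product, each at its lowest located minimum at ωB97M-V/def2-TZVP//B3LYP-D3(BJ)/def2-SVP in the gas phase turned out 2.6 kcal/mol too high.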